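Bonds to track in `CC(C)[CH-:4][N+:7](C)(C)[CH2:3][CH3:1]>>[CH2:1]=[CH2:3].CC(C)[CH2:4][N:7](C)C`: H1-C4 to make, H1-C1 and C3-N7 to break. The step drawn here, read from left to right, is an alpha',beta elimination of a free ammonium ylide over five centres, the ylide carbon taking the beta hydrogen, giving an alkene and a tertiary amine. In the reactant the ylide carbon is C4, drawn with the formal negative charge; it bears one hydrogen and an isopropyl group and is bonded to N7, which carries the formal positive charge. N7 has four substituents: C4, two methyl groups and the ethyl group through C3. C3 is a methylene, and C1 at the end of that ethyl group is a methyl whose three hydrogens include H1. C4 and C1 are linked only through N7 and C3. New in the products: C1-C3 rises to a double bond, giving ethene; C4 is a neutral methylene bearing the former H1; N7 is a neutral amine nitrogen. Both barriers start from the reactant at its lowest located minimum; B3LYP-D3(BJ)/def2-SVP, gas phase, is the level of geometries, harmonic frequencies and energies alike; in this class one molecule passes through the saddle point. At absolute zero the vibrations still hold energy, the zero-point energy; its change up to the saddle point corrects the electronic barrier. This step's barrier goes from 8.6 kcal/mol in electronic energy to 6.9 kcal/mol with zero-point energy: by -1.7 kcal/mol. A median correction of -3.2 kcal/mol comes from 35 counted steps of the class; the range -4.0 kcal/mol to -1.6 kcal/mol covers four of five; the step told here lies inside that range. For a further step of the class: its electronic barrier less 3.2 kcal/mol, margin 1.6 kcal/mol: enough in at least four of five counted steps. What the median correction gives here, 5.4 kcal/mol, misses the computed 6.9 kcal/mol by 1.5 kcal/mol: inside the margin.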